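Two bonds have to change in `C[N+:3]([B-:9](Cl)(Cl)[CH2:1][CH:4]=[CH2:8])=[CH2:7]>>C[N:3]([B:9](Cl)Cl)[CH2:7][CH2:8][CH:4]=[CH2:1]`: C8-C7 forms and C1-B9 breaks. The step drawn here, read from left to right, is a transfer of the allyl group from boron to the imine carbon within the adduct of an allylborane with an imine, over a ring of six, giving an aminoborane. In the reactant, B9 carries a formal negative charge and four substituents: two chlorines, N3 and the methylene carbon C1 of the allyl group, whose C8-C4 double bond ends in the methylene carbon C8. N3 carries a formal positive charge, a methyl group and a double bond to the methylene carbon C7. The new C8-C7 bond joins the alkene end of the allyl group to the imine carbon. C8-C4 drops to a single bond, C4-C1 rises to a double bond, and N3-C7 drops to a single bond. At the saddle point, the reacting atoms B9, N3, C7, C8, C4 and C1 form a ring of six, a boat. The product `[CH2:1]=[CH:4][CH2:8][CH2:7][N:3](C)[B:9](Cl)Cl` is neutral: B9 now bears three substituents, N3 bears a butenyl chain through C7, and C1 is the chain's methylene end. B3LYP-D3(BJ)/def2-SVP for energies, geometries and harmonic frequencies alike, an ideal gas at 298.15 K and 1 atm; in this class one molecule passes through the saddle point, and barriers count from the reactant at its lowest located minimum. Zero-point energy, thermal enthalpy and entropy all change on the way up; the first two changes, and minus the temperature times the third, make the electronic barrier a free energy of activation. This step's barrier goes from 13.1 kcal/mol in electronic energy to 14.5 kcal/mol in free energy: by +1.4 kcal/mol. A median correction of +1.6 kcal/mol comes from 192 counted steps of the class; the range +1.0 kcal/mol to +2.4 kcal/mol covers four of five; the step told here lies inside that range. On a further step of the class add 1.6 kcal/mol to the electronic barrier and keep a margin of 0.8 kcal/mol: that held in at least four of five counted steps. This step's own sum, 14.7 kcal/mol, misses the computed 14.5 kcal/mol by 0.2 kcal/mol: inside the margin.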